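The groups at the reacting atoms can be read off `C1CC1[NH2+:8][BH3-:3].C/[N:5]=[CH:9]/CC(F)(F)F>>C1CC1[NH:8][BH2:3].C[NH:5][CH2:9]CC(F)(F)F`. As drawn, from left to right, this step is a transfer of two hydrogens from an amine borane to an imine. In the amine borane, N8 carries a cyclopropyl group, the hydrogen H8 and the boron atom B3, and it bears a formal positive charge. B3 carries H3 and two further hydrogens, and it bears a formal negative charge. In the imine, N5 carries a methyl group and is joined to C9 by a double bond. C9 carries one hydrogen and a methylene group, which in turn carries a trifluoromethyl group. The two hydrogens that change partners start on different atoms, H8 on a nitrogen and H3 on a boron. H8-N8 breaks and H8-N5 forms; B3-H3 breaks and H3-C9 forms. C9-N5 drops to a single bond. In the amine `C[NH:5][CH2:9]CC(F)(F)F`, N5 now bears a hydrogen and C9 bears two. In `[BH2:3][NH:8]C1CC1`, both formal charges are gone, N8 bears one hydrogen and B3 bears two. Barriers from the separated molecules, in electronic energy, in the gas phase, on geometries optimised at B3LYP-D3(BJ)/def2-SVP. The barrier of this step: 13.3 kcal/mol at B3LYP/def2-SVP; 5.1 kcal/mol at B3LYP-D3(BJ)/def2-SVP; the move, -8.2 kcal/mol. In its class the 122 steps computed alike have a median move of -7.3 kcal/mol; eight of ten moves range from -8.3 kcal/mol to -5.9 kcal/mol: this step lies inside that span. For a next step computed alike, put the B3LYP-D3(BJ)/def2-SVP barrier at the B3LYP/def2-SVP barrier plus the class's median, allowance 1.4 kcal/mol: of the steps counted, eight of ten or more bear that out. With nothing added this step's barriers at B3LYP/def2-SVP and at B3LYP-D3(BJ)/def2-SVP lie 8.2 kcal/mol apart; adding the median gives 6.0 kcal/mol and leaves 0.9 kcal/mol: within the allowance. This step is not among the 122 steps counted. This step's barrier is better taken from ωB97M-V/def2-TZVP, which on the same geometries gives 13.7 kcal/mol.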